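`C[C:9](C)=[S+:1][O-:4].C[C:5]#[C:6]c1ccccc1`

Two methyl groups sit on C9 of `C[C:9](C)=[S+:1][O-:4]`, where C9 is doubly bonded to S1 and S1 carries O4. The other molecule, `C[C:5]#[C:6]c1ccccc1`, has a methyl group on C5 and a phenyl group on C6, with a triple bond between these two carbons. The right-hand side is a single molecule, `C[C:9]1(C)[S:1][O:4][C:6](c2ccccc2)=[C:5]1C`.

As drawn, from left to right, this step is a 1,3-dipolar cycloaddition of a sulfine (a thiocarbonyl oxide) to an alkyne.

Where do the formal charges stand? On the left, S1 is drawn positive and O4 negative, and the alkyne is neutral. The product is drawn with no formal charge.

What is the product? It is a ring of five atoms, running C9, S1, O4, C6, C5 and back to C9, with a phenyl group as its only aromatic substituent.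

Which bonds are new? C9-C5 forms, and O4-C6 forms. These two bonds join the ends of the chain C9, S1, O4 to the two alkyne carbons. The carbon with the methyl group meets the carbon with two methyl groups, and the carbon with the phenyl group meets oxygen.

Which bonds are gone? No pair of atoms bonded on the left is parted on the right. C9-S1 drops to a single bond, and C5-C6 is drawn double in the ring.

Electronic energies in the gas phase are used throughout; the two levels differ in how the energy is computed, not in the structures: the geometries are those of B3LYP-D3(BJ)/def2-SVP; each reaction energy is taken between the separate, relaxed molecules of the two sides. The reaction energy of this step is -54.4 kcal/mol at B3LYP-D3(BJ)/def2-SVP, -44.9 kcal/mol at ωB97M-V/def2-TZVP; that is a shift of +9.5 kcal/mol. Within the class, over 679 counted steps, the shift has its median at +11.6 kcal/mol; +9.0 kcal/mol to +13.7 kcal/mol holds eight of ten; this step, one of those counted, lies inside that span. As to a further step of the class, the class's rule gives that step's reaction energy at ωB97M-V/def2-TZVP as the one at B3LYP-D3(BJ)/def2-SVP plus 11.6 kcal/mol, allowing 2.6 kcal/mol, as far as that span reaches from the median; what the margin covers is the shift's spread among the counted steps, not the error of either level. This step by the rule: -54.4 kcal/mol plus 11.6 kcal/mol comes to -42.8 kcal/mol, against -44.9 kcal/mol at ωB97M-V/def2-TZVP; the two values lie 2.1 kcal/mol apart, inside the margin.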